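What sits on the reacting atoms in `C[C:6](C)=[S+:1][O-:5].C[C:3]#[C:9]C(F)(F)F>>C[C:6]1(C)[S:1][O:5][C:9](C(F)(F)F)=[C:3]1C`? C6 carries two methyl groups and is doubly bonded to S1, and S1 holds O5, with a formal positive charge on S1 and a formal negative charge on O5. On the alkyne, C3 carries a methyl group and C9 a trifluoromethyl group.

The step drawn here, read from left to right, is a 1,3-dipolar cycloaddition of a sulfine (a thiocarbonyl oxide) to an alkyne.

Which bonds must change? You can read that off the drawing: C6-C3 and O5-C9 form, C6-S1 drops to a single bond, and C3-C9 drops to a double bond. The product ring has five members.

How high should the barrier be? The forecaster reasoned that the trifluoromethyl group polarised the triple bond. The forecaster expected C3 to be the more electrophilic carbon and C6 to be the nucleophilic end of the sulfine. The forecaster thought the methyl groups on C6 and C3 would raise the barrier somewhat. The forecaster judged the sulfine a reluctant dipole. It reasoned that the semipolar sulfur-oxygen bond left the dipole poorly delocalised.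

And the energy of the whole step? Trading a triple bond for a double bond and two new sigma bonds should pay, and relief of the charge-separated sulfine should add to the gain. The forecaster expected the weak sulfur-oxygen single bond of the ring to temper that.

Now to the calculation. From here on, barriers are counted from the complex of the two partners; unless something else is named they are given in electronic energy, in the gas phase, at ωB97M-V/def2-TZVP//B3LYP-D3(BJ)/def2-SVP. For this saddle point the calculation gives a barrier of 27.7 kcal/mol in electronic energy above the complex of the two partners at ωB97M-V/def2-TZVP//B3LYP-D3(BJ)/def2-SVP in the gas phase.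

The blind forecast of 21.0 kcal/mol for the barrier in electronic energy above the complex of the two partners at ωB97M-V/def2-TZVP//B3LYP-D3(BJ)/def2-SVP in the gas phase lies 6.7 kcal/mol under the calculated value.

What else can the same saddle point be quoted as? First comes a barrier of 28.2 kcal/mol in electronic energy with zero-point energy above the complex of the two partners at ωB97M-V/def2-TZVP//B3LYP-D3(BJ)/def2-SVP in the gas phase. Next you meet a barrier of 26.9 kcal/mol in enthalpy above the complex of the two partners at ωB97M-V/def2-TZVP//B3LYP-D3(BJ)/def2-SVP in the gas phase. Then stands a barrier of 31.5 kcal/mol in free energy (harmonic, 1 atm) above the complex of the two partners at ωB97M-V/def2-TZVP//B3LYP-D3(BJ)/def2-SVP in the gas phase. Change the standard state and you read a barrier of 31.5 kcal/mol in free energy (harmonic, 1 M) above the complex of the two partners at ωB97M-V/def2-TZVP//B3LYP-D3(BJ)/def2-SVP in the gas phase. On the geometry's own level, going from electronic energy to free energy (harmonic, 1 atm) at B3LYP-D3(BJ)/def2-SVP in the gas phase raises the barrier, counted from the complex of the two partners, by 3.8 kcal/mol.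

What is the treatment of low modes after Grimme? Each vibration's entropy is placed between that of a harmonic oscillator and that of a free rotor, the softer the vibration the closer to the rotor, while zero-point energy and enthalpy stay harmonic. That treatment gives a barrier of 30.1 kcal/mol in free energy (low modes after Grimme, 1 atm) above the complex of the two partners at ωB97M-V/def2-TZVP//B3LYP-D3(BJ)/def2-SVP in the gas phase. With the other standard state you have a barrier of 30.1 kcal/mol in free energy (low modes after Grimme, 1 M) above the complex of the two partners at ωB97M-V/def2-TZVP//B3LYP-D3(BJ)/def2-SVP in the gas phase.

Now keep the geometries and change the level. On the geometries optimised at B3LYP-D3(BJ)/def2-SVP, the saddle point's and those of the minima on both sides, the barrier in electronic energy above the complex of the two partners in the gas phase comes to 20.7 kcal/mol at B3LYP-D3(BJ)/def2-SVP, 23.4 kcal/mol at B3LYP/6-31G(d), 28.3 kcal/mol at M06-2X/def2-TZVP, 25.3 kcal/mol at ωB97X-D/6-311+G(d,p) and 27.7 kcal/mol at ωB97M-V/def2-TZVP. Take the shifts one at a time: going from B3LYP-D3(BJ)/def2-SVP to B3LYP/6-31G(d)//B3LYP-D3(BJ)/def2-SVP, in electronic energy in the gas phase, raises the barrier, counted from the complex of the two partners, by 2.7 kcal/mol. Likewise, going from B3LYP-D3(BJ)/def2-SVP to ωB97X-D/6-311+G(d,p)//B3LYP-D3(BJ)/def2-SVP, in electronic energy in the gas phase, raises the barrier, counted from the complex of the two partners, by 4.6 kcal/mol. For the last of them, going from B3LYP-D3(BJ)/def2-SVP to M06-2X/def2-TZVP//B3LYP-D3(BJ)/def2-SVP, in electronic energy in the gas phase, raises the barrier, counted from the complex of the two partners, by 7.6 kcal/mol.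

Where does the step lead? The geometry's own level gives a -50.3 kcal/mol reaction energy in electronic energy between the minima at the two ends of the path at B3LYP-D3(BJ)/def2-SVP in the gas phase. The path ends with a -42.8 kcal/mol reaction energy in electronic energy between the minima at the two ends of the path at ωB97M-V/def2-TZVP//B3LYP-D3(BJ)/def2-SVP in the gas phase. The blind forecast of -45.0 kcal/mol for the reaction energy in electronic energy between the minima at the two ends of the path at ωB97M-V/def2-TZVP//B3LYP-D3(BJ)/def2-SVP in the gas phase lies 2.2 kcal/mol under the calculated value.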